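Start with what sits on the reacting atoms in `[CH:9]#[N+:3][NH-:1].COC(=O)O[CH:5]=[CH2:2]>>COC(=O)O[C@@H:5]1[NH:1][N:3]=[CH:9][CH2:2]1`. The step drawn here, read from left to right, is a 1,3-dipolar cycloaddition of a nitrile imine to an alkene. The nitrile imine `[CH:9]#[N+:3][NH-:1]` carries hydrogen and nothing else: C9 at one end bears one hydrogen, N1 at the other end bears one hydrogen, and N3 between them bears none. As drawn, N3 holds the formal positive charge, N1 holds the formal negative charge, and C9 is joined to N3 by a triple bond. The alkene `COC(=O)O[CH:5]=[CH2:2]` has two different ends. C2 is a methylene end with two hydrogens. C5 bears one hydrogen and an oxygen, and that oxygen is bonded to a carbonyl carbon that also carries a methoxy group, which makes the substituent on C5 a methyl carbonate group. Two bonds form in this step, and each joins an end of the nitrile imine to an end of the alkene. C9 attaches to the methylene end, and C9-C2 is the new carbon-carbon bond. N1 attaches to the carbon that holds the carbonate oxygen, and N1-C5 is the new carbon-nitrogen bond. C2-C5 drops to a single bond, and C9-N3, drawn triple in the reactant, is drawn double in the product. The product `COC(=O)O[C@@H:5]1[NH:1][N:3]=[CH:9][CH2:2]1` is a neutral five-membered ring of C5, N1, N3, C9 and C2. Its C5 now bears hydrogen, the carbonate oxygen and N1, and it is drawn as one stereocentre; N1 keeps its hydrogen, and C9 keeps its hydrogen beside the ring double bond to N3. Barriers from the separated molecules, in electronic energy, in the gas phase, on geometries optimised at B3LYP-D3(BJ)/def2-SVP. The barrier of this step: 4.2 kcal/mol at B3LYP-D3(BJ)/def2-SVP; 6.4 kcal/mol at B3LYP-D3(BJ)/def2-TZVP; the move, +2.2 kcal/mol. That move has a median of +2.6 kcal/mol in its class (173 steps computed alike) and runs from +2.1 kcal/mol to +3.9 kcal/mol in eight of ten: this step lies inside that span. In eight of ten or more of these steps the class's median, added to the barrier at B3LYP-D3(BJ)/def2-SVP, gave the barrier at B3LYP-D3(BJ)/def2-TZVP to within 1.3 kcal/mol: on a next step of the class computed alike allow for that much. On this step itself 4.2 kcal/mol with the median added gives 6.8 kcal/mol, 0.4 kcal/mol from the 6.4 kcal/mol at B3LYP-D3(BJ)/def2-TZVP: within that allowance.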